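Start with the drawings, `C[Si](C)(C)[C@@H]1C(=O)C=C1C(F)(F)F` and `O=C1C=C(C(F)(F)F)[C@H]1c1ccco1`. Each is a four-membered ring ketone with a double bond in the ring and a trifluoromethyl group on one end of that double bond. The labelled reaction of the first, `C[Si](C)(C)[C@@H:4]1[C:6](=O)[CH:1]=[C:5]1C(F)(F)F>>C[Si](C)(C)/[CH:4]=[C:5](\C(F)(F)F)[CH:1]=[C:6]=O`, names the atoms we need. C6 is the carbonyl carbon, C1 is the ring carbon that carries a hydrogen, C5 bears the trifluoromethyl group, and C4 is the saturated ring carbon. The second molecule uses the same labels.

The one change sits on C4: a trimethylsilyl group in one member, a 2-furyl group in the other. Nothing else on the two rings differs. That puts the varied group directly on a reacting atom, at one end of the bond that breaks. C6-C4 breaks and the ring opens. C5-C4 rises to a double bond, C6-C1 rises to a double bond, and C1-C5 drops to a single bond. As drawn, C6 ends up as the central carbon of a ketene.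

From these structures alone, the forecaster reasoned that the group on C4 would decide the matter as that bond stretches. The forecaster argued that a silyl group would push electrons straight into the breaking bond through its long and polarised carbon-silicon bond. A 2-furyl group would work through conjugation, spreading charge from C4 into its ring. The forecaster judged that acting directly on the breaking bond should count for more than conjugation. It concluded that the trimethylsilyl member would have the lower barrier, and it guessed a size for the gap.

Energies are given in electronic energy at ωB97M-V/def2-TZVP//B3LYP-D3(BJ)/def2-SVP in the gas phase, unless something else is named, and a barrier is counted from the minimum at the reactant end of the path. The blind forecast that the trimethylsilyl member would have the lower barrier does not hold: the barrier in electronic energy above the minimum at the reactant end of the path at ωB97M-V/def2-TZVP//B3LYP-D3(BJ)/def2-SVP in the gas phase for the 2-furyl member, 24.0 kcal/mol, is lower than that for the trimethylsilyl member, 28.9 kcal/mol. On the size of the margin, the blind forecast of 3.0 kcal/mol for the gap by which the trimethylsilyl member would lie below the other, both barriers taken in electronic energy above the minimum at the reactant end of the path at ωB97M-V/def2-TZVP//B3LYP-D3(BJ)/def2-SVP in the gas phase, came out 7.9 kcal/mol too large. In the calculation, across the swap on C4, the barrier in electronic energy above the minimum at the reactant end of the path at ωB97M-V/def2-TZVP//B3LYP-D3(BJ)/def2-SVP in the gas phase of the 2-furyl member lies 4.9 kcal/mol below that of the trimethylsilyl member.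

What do the two transition states look like? The charges are IAO charges and the bond orders are of Wiberg's kind, in the IAO basis, at B3LYP-D3(BJ)/def2-SVP. The transition state is central in both members.

The change was made on C4. The next place to look is the charge on that carbon, the end of C6-C4 that carries the group. The charge on C4 at the transition state of the trimethylsilyl member, -0.51 e, is more negative than that at the transition state of the 2-furyl member, -0.22 e. The other end of the breaking bond is C6, the carbonyl carbon. The charge on C6 at the transition state of the trimethylsilyl member, 0.41 e, and that at the transition state of the 2-furyl member, 0.39 e, are about the same.

Now the other end of the path, the open ketene in each member. The reaction energy in electronic energy between the minima at the two ends of the path at ωB97M-V/def2-TZVP//B3LYP-D3(BJ)/def2-SVP in the gas phase for the trimethylsilyl member, -0.7 kcal/mol, is higher than that for the 2-furyl member, -2.4 kcal/mol.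

One last pair of numbers remains. The calculation also has a barrier for the trimethylsilyl member of 25.5 kcal/mol in electronic energy above the minimum at the reactant end of the path at B3LYP-D3(BJ)/def2-SVP in the gas phase. Beside it stands a barrier for the 2-furyl member of 18.9 kcal/mol in electronic energy above the minimum at the reactant end of the path at B3LYP-D3(BJ)/def2-SVP in the gas phase.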